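Which bonds change in `C[CH2:1][C:4](O)(O)[CH:7]=O>>C[CH:1]=[C:4](O)O.O=[CH2:7]`, what correction does the barrier of this step take, and what margin does that leave for a further step of its class? In `C[CH2:1][C:4](O)(O)[CH:7]=O`, C4 bears two hydroxyl groups and has a carbon neighbour on each side: C7, the carbon of an aldehyde group, with its oxygen and one hydrogen, and C1, a methylene carbon that bears a methyl group, one further hydrogen and H1. The class of this step gathers steps that start from one molecule, drawn from two public data sets and recomputed at one level, in each of which, as here, a carbon-hydrogen bond forms, a carbon-carbon bond breaks, a carbon-hydrogen bond breaks and a carbon-carbon single bond becomes a double bond. In the steps of one class the same bonds change and the same ones share an atom; the members have at most 10 non-hydrogen atoms. The reactant is an aldehyde on a chain of four carbons, and the step cuts this chain between C4 and C7 into two molecules. The C1-H1 bond breaks and the C7-H1 bond forms, which hands H1 from the methylene carbon to the aldehyde carbon. The C4-C7 bond breaks in the same step, and C4-C1 rises to a double bond: in `C[CH:1]=[C:4](O)O`, C4 bears the two hydroxyl groups and C1 the methyl group and one hydrogen. C7 ends up in `[CH2:7]=O`, formaldehyde, where it bears its oxygen, its own hydrogen and the former H1. C1, C4, C7 and H1 are the reacting atoms, and at the saddle point they form a ring of four atoms. Both barriers count from the minimum at the reactant end of the path, at B3LYP-D3(BJ)/def2-SVP, with geometries and harmonic frequencies of that level, as an ideal gas at 298.15 K and 1 atm; in this class one molecule passes through the saddle point. Three terms lead from the electronic barrier to the free energy of activation: zero-point energy, thermal enthalpy, and minus the temperature times the entropy, each as a change. This step's barrier is 66.4 kcal/mol in electronic energy and 64.2 kcal/mol in free energy: a correction of -2.2 kcal/mol. Counted over 270 of the class's steps, the correction has a median of -3.1 kcal/mol; the middle four fifths reach from -6.1 kcal/mol to -2.0 kcal/mol; the step told here lies inside that range. To estimate a further step of this class, take 3.1 kcal/mol off its electronic barrier and expect to be within 3.0 kcal/mol, as for at least four in five counted steps. Tried on this step: 66.4 kcal/mol with 3.1 kcal/mol taken off comes to 63.3 kcal/mol; the calculation gives 64.2 kcal/mol: 0.9 kcal/mol off, inside the margin.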